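In `[H]/N=[C:2](\N)[N:5](N)[CH2:8][NH:1]O>>N[N:5]=[CH2:8].[H]/N=[C:2](\N)[NH:1]O` one bond has to be made and two have to be broken: N1-C2 forms, N5-C2 and C8-N1 break, and C8-N5 rises to a double bond. The reactant `[H]/N=[C:2](\N)[N:5](N)[CH2:8][NH:1]O` is a chain of four reacting atoms. C2 carries a doubly bonded nitrogen, an amino group and N5. N5 carries a second amino group and is joined to the methylene carbon C8. C8 holds N1, and N1 bears the hydroxyl group.

The new bond joins the two ends of this chain, C2 and N1. N1 changes partner, from C8 to C2, and takes its hydroxyl group along. N5 remains bound to C8. Two molecules come out of the step: `[CH2:8]=[N:5]N`, which holds N5 and C8, and `[H]/N=[C:2](\N)[NH:1]O`, which holds N1 on C2.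

What is open? Where on the path does the transition state lie, and how high is it? Do N1-C2, N5-C2 and C8-N1 change together, or one after the other?

Following the path calls for two conventions. Unless something else is named, an energy here is an electronic energy at B3LYP-D3(BJ)/def2-SVP in the gas phase, and a barrier is counted from the minimum at the reactant end of the path. Bond orders are Wiberg bond orders in the IAO basis.

Three distances are worth watching along the way: N1 to C2, N5 to C2 and C8 to N1. Here is where those atoms stand at the opening of the stretch. At 2% of the stretch of the path in which the bonds change the electronic energy at B3LYP-D3(BJ)/def2-SVP in the gas phase is 15.8 kcal/mol above the minimum at the reactant end of the path, with N1-C2 at 2.14 Å (bond order 0.13), N5-C2 at 1.47 Å (0.96), C8-N1 at 1.45 Å (1.00).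

Next comes the summit, and the question of its place. The transition state lies at 70% of the stretch of the path in which the bonds change, and judged by how far the bond changes have come, the transition state is late.

What stands at the summit? The ring of four atoms, N1, C2, N5 and C8, is the thing to look at there. At 70% of the stretch of the path in which the bonds change the electronic energy at B3LYP-D3(BJ)/def2-SVP in the gas phase is 54.7 kcal/mol above the minimum at the reactant end of the path, with N1-C2 at 1.53 Å (bond order 0.84), N5-C2 at 2.18 Å (0.24), C8-N1 at 1.74 Å (0.59). Of the new bond and the C8-N1 bond, which has come further? N1-C2 is further along than C8-N1 at the transition state.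

How high is the summit? The step carries a barrier in electronic energy above the minimum at the reactant end of the path at B3LYP-D3(BJ)/def2-SVP in the gas phase that comes to 54.7 kcal/mol. Right beside it stands a barrier in electronic energy above the minimum at the reactant end of the path at ωB97M-V/def2-TZVP//B3LYP-D3(BJ)/def2-SVP in the gas phase that comes to 56.1 kcal/mol.

That leaves the sequence. N1-C2 is the one new bond, and N5-C2 and C8-N1 are the two lost ones, each to be set against N1-C2. Along the path N5-C2 lags behind N1-C2, and along the path C8-N1 lags behind N1-C2. The three bonds can also be placed on one scale: N1-C2 is half changed at 31% of the stretch of the path in which the bonds change, N5-C2 is half changed at 52% of that stretch, and C8-N1 is half changed at 74% of that stretch.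

Is there a pause on the way, or one single passage? The path runs in one stage.

One more stop, past the summit, brings back the same three distances. At 99% of the stretch of the path in which the bonds change the electronic energy at B3LYP-D3(BJ)/def2-SVP in the gas phase is 31.8 kcal/mol above the minimum at the reactant end of the path, with N1-C2 at 1.42 Å (bond order 1.04), N5-C2 at 2.53 Å (0.01), C8-N1 at 2.18 Å (0.11). The point at 99% of that stretch is not the path's end: its energy stands 27.0 kcal/mol above the minimum at the product end of the path. For the whole step there is a reaction energy in electronic energy between the minima at the two ends of the path at B3LYP-D3(BJ)/def2-SVP in the gas phase that comes to 4.8 kcal/mol.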